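The reactant `C[C:8]1=[C:2](c2cccc(C#N)c2)[N:3](C)[C:4](=[O:1])[C:7]1=O` is a five-membered ring. C4 bears O1 and stands between N3, which carries a methyl group, and C7, which carries a second carbonyl oxygen. C8 carries a methyl group, and C2 carries a benzene ring with a cyano group. The step runs `C[C:8]1=[C:2](c2cccc(C#N)c2)[N:3](C)[C:4](=[O:1])[C:7]1=O>>C[C:8](/[C:2](c1cccc(C#N)c1)=[N:3]/C)=[C:7]=O.[C-:4]#[O+:1]`. As drawn, from left to right, this step is a loss of carbon monoxide from a pyrrole-2,3-dione to an imidoylketene. N3-C4 and C4-C7 break, and C4 departs with O1 as carbon monoxide. N3-C2 rises to a double bond, C7-C8 rises to a double bond, C4-O1 rises to a triple bond, and C8-C2 drops to a single bond.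

The forecaster reasoned that the two adjacent carbonyls would lower the cost of opening the ring. It expected a price for cleaving a carbon-carbon and a carbon-nitrogen single bond. Only a ketene and an imine would be gained in return. The forecaster thought that carbon monoxide would recover much of the bond energy. The reaction was expected to be uphill in electronic energy. The forecaster reasoned that the saddle point would lose bonding at two centres at once. It also expected the carbon monoxide to bend away in a non-linear departure and the ring conjugation to reorganize.

The level is ωB97M-V/def2-TZVP//B3LYP-D3(BJ)/def2-SVP in the gas phase and the energies are given in electronic energy, unless something else is named; a barrier is counted from the reactant at its lowest located minimum. For the height of the saddle point, the calculation gives a barrier in electronic energy above the reactant at its lowest located minimum at ωB97M-V/def2-TZVP//B3LYP-D3(BJ)/def2-SVP in the gas phase that comes to 47.2 kcal/mol. The blind forecast of 42.0 kcal/mol for the barrier in electronic energy above the reactant at its lowest located minimum at ωB97M-V/def2-TZVP//B3LYP-D3(BJ)/def2-SVP in the gas phase lies 5.2 kcal/mol under the calculated value.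

Zero-point energy is the vibrational energy that a molecule keeps even at absolute zero. With that term included, the step has a barrier in electronic energy with zero-point energy above the reactant at its lowest located minimum at ωB97M-V/def2-TZVP//B3LYP-D3(BJ)/def2-SVP in the gas phase that comes to 43.7 kcal/mol. The enthalpy scale shows a barrier in enthalpy above the reactant at its lowest located minimum at ωB97M-V/def2-TZVP//B3LYP-D3(BJ)/def2-SVP in the gas phase that comes to 44.5 kcal/mol. Next comes a barrier in free energy (harmonic, 1 atm) above the reactant at its lowest located minimum at ωB97M-V/def2-TZVP//B3LYP-D3(BJ)/def2-SVP in the gas phase that comes to 42.2 kcal/mol. The treatment of the low modes yields a barrier in free energy (low modes after Grimme, 1 atm) above the reactant at its lowest located minimum at ωB97M-V/def2-TZVP//B3LYP-D3(BJ)/def2-SVP in the gas phase that comes to 42.7 kcal/mol. The other standard state appears in a barrier in free energy (harmonic, 1 M) above the reactant at its lowest located minimum at ωB97M-V/def2-TZVP//B3LYP-D3(BJ)/def2-SVP in the gas phase that comes to 42.2 kcal/mol. With both changes in place, the step has a barrier in free energy (low modes after Grimme, 1 M) above the reactant at its lowest located minimum at ωB97M-V/def2-TZVP//B3LYP-D3(BJ)/def2-SVP in the gas phase that comes to 42.7 kcal/mol.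

The same geometries serve for other levels: on the geometries optimised at B3LYP-D3(BJ)/def2-SVP, the saddle point's and those of the minima on both sides, the barrier in electronic energy above the reactant at its lowest located minimum in the gas phase comes to 49.9 kcal/mol at B3LYP-D3(BJ)/def2-SVP, 47.1 kcal/mol at B3LYP-D3(BJ)/6-31G(d), 47.4 kcal/mol at M06-2X/def2-TZVP, 56.0 kcal/mol at ωB97X-D/def2-SVP and 47.2 kcal/mol at ωB97M-V/def2-TZVP. Set against the geometry's own level, in electronic energy in the gas phase, the change from B3LYP-D3(BJ)/def2-SVP to B3LYP-D3(BJ)/6-31G(d)//B3LYP-D3(BJ)/def2-SVP lowers the barrier, counted from the reactant at its lowest located minimum, by 2.8 kcal/mol. Likewise, in electronic energy in the gas phase, the change from B3LYP-D3(BJ)/def2-SVP to M06-2X/def2-TZVP//B3LYP-D3(BJ)/def2-SVP lowers the barrier, counted from the reactant at its lowest located minimum, by 2.5 kcal/mol. By contrast, in electronic energy in the gas phase, the change from B3LYP-D3(BJ)/def2-SVP to ωB97X-D/def2-SVP//B3LYP-D3(BJ)/def2-SVP raises the barrier, counted from the reactant at its lowest located minimum, by 6.1 kcal/mol.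

Continuum solvent enters last. Going from the gas phase to a conductor-like polarizable continuum model of toluene at B3LYP-D3(BJ)/def2-SVP, in electronic energy, raises the barrier, counted from the reactant at its lowest located minimum, by 2.7 kcal/mol, and going from the gas phase to the SMD (solvation model based on density) continuum model of toluene at B3LYP-D3(BJ)/def2-SVP, in electronic energy, raises the barrier, counted from the reactant at its lowest located minimum, by 4.5 kcal/mol. Next, going from the gas phase to a conductor-like polarizable continuum model of acetonitrile at B3LYP-D3(BJ)/def2-SVP, in electronic energy, raises the barrier, counted from the reactant at its lowest located minimum, by 5.0 kcal/mol, and going from the gas phase to the SMD (solvation model based on density) continuum model of acetonitrile at B3LYP-D3(BJ)/def2-SVP, in electronic energy, raises the barrier, counted from the reactant at its lowest located minimum, by 6.8 kcal/mol.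

The path ends at a 31.6 kcal/mol reaction energy in electronic energy between the minima at the two ends of the path at ωB97M-V/def2-TZVP//B3LYP-D3(BJ)/def2-SVP in the gas phase. The step carries a 40.7 kcal/mol reaction energy in electronic energy between the minima at the two ends of the path at B3LYP-D3(BJ)/def2-SVP in the gas phase. The step also shows a 31.4 kcal/mol reaction energy in electronic energy between the separate, relaxed molecules of the two sides at ωB97M-V/def2-TZVP//B3LYP-D3(BJ)/def2-SVP in the gas phase. On the energy of the whole step, the blind forecast of 14.0 kcal/mol for the reaction energy in electronic energy between the separate, relaxed molecules of the two sides at ωB97M-V/def2-TZVP//B3LYP-D3(BJ)/def2-SVP in the gas phase lies 17.4 kcal/mol under the calculated value.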